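A: Take this structure: `c1c[cH:6][c:3]2c(c1)[nH][cH:4][c:8]2-[c:2]1[n:1]c(C2CCC2)n2ccnc([NH2:7])[c:5]21`.

B: Start at the far end, at the cyclobutyl ring. It sits on the imidazole carbon between N1 and the ring-fusion nitrogen. Walk through N1 to C2, which is bonded to C5, a fusion carbon whose neighbour in the six-membered ring carries the amino group with H7. From C2 the bond C8-C2 leads to the indole, and that bond is the moving part.

A: What happens at that bond?

B: No bond forms or breaks: this is a rotation around the bond between two aromatic rings, by way of the flat form.

A: Which method supplied the numbers?

B: Behind the energies and coordinates stands a neural network potential named OrbMol v2.

A: Which atoms meet on the way?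

B: Of the four atoms beside the axis, C4 bears a hydrogen, C3 belongs to a fused ring, N1 is bare and C5 belongs to a fused ring. Going through the plane brings C3 past N1 and C4 past C5.

A: Tell me the blind forecast first.

B: The forecaster saw two five-membered rings joined at C8-C2 and reasoned that their splayed exocyclic angles made the contacts softer than in a biphenyl, while conjugation favoured flatness. The N1 side looked comfortable, with H6 pointing mildly at the lone pair of N1. The trouble lay on the other side, where H4 ran into the amine nitrogen and H7, and that contact was taken to force the twist. Turning the indole well out of plane was thought to relieve H4 and let H7 lean toward the pi face around C8, while the cyclobutyl group stayed too remote to matter. The barrier was judged modest, as regained conjugation and the H6 contact paid back much of the clash, and as the amine could pyramidalise and the angles could open. This passage seemed the easier one, since the opposite flat form would push H6 into the amine.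

A: Now the calculation.

B: Counting starts at the starting form, with gas-phase electronic energy. The passage costs a 6.4 kcal/mol barrier. The path was traced from a single starting conformer. The end lies at 0.1 kcal/mol against the start, which counts as level.

A: What stands behind those energies?

B: The potential was trained to match ωB97M-V with def2-TZVPD.

A: How does the geometry run?

B: At the top the twist about C8-C2 comes to 20°; it is about 40° at the outset and about 45° at the finish. At the top the torsion angle C3-C8-C2-C5 comes to 157°. At the top, where C3 meets N1, H6···N1 is down to 2.40 Å. Where C4 passes C5, H4···H7 closes to 1.80 Å at the top. C8-C2 is 1.46 Å at the outset, 1.47 Å at the top and 1.46 Å at the finish. At the top the angle C8-C2-N1 comes to 117°; it is 121° at the outset and 121° at the finish.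

A: Which route stayed outside the study?

B: A second flat form, C3 beside C5, was left out.

A: And the verdicts on the forecast?

B: The forecast of 40° for the twist at the start met the computed value. For the barrier the forecast stood at 3.5 kcal/mol, 2.9 kcal/mol too low.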